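Notes to self on this step: `C[CH3:6].[H]/[N:3]=[CH:2]/[C:5](O)=[C:1]=C>>C=[C:1](/[C:5](O)=[CH:2]\[NH2:3])[CH2:6]C`. As drawn, C5 carries the hydroxyl group and sits between C2 and C1. C2 is the imine carbon, double-bonded to N3, and N3 carries one hydrogen. C1 is the middle carbon of the allene unit, with a terminal methylene as its other neighbour. On the other molecule, ethane, C6 is one of the two carbons and H6 is one of its hydrogens.

Reading across the arrow, C6-C1 forms, N3-H6 forms and C6-H6 breaks, so H6 ends up on nitrogen and the ethyl group on C1. N3-C2 drops to a single bond, C5-C2 rises to a double bond and C5-C1 drops to a single bond. At the saddle point the reacting atoms form a ring of six atoms. The saddle point and the minima on both sides were optimised at B3LYP-D3(BJ)/def2-SVP, and every other level here is a single point on those geometries.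

Open questions: how high is this saddle point, and how much does the number differ from level to level? One convention for these notes: unless something else is named, an energy here is an electronic energy at B3LYP-D3(BJ)/def2-SVP in the gas phase, and a barrier is counted from the separated molecules.

Take B3LYP/def2-SVP next, which keeps the basis set of the geometry's level. In electronic energy in the gas phase, the change from B3LYP-D3(BJ)/def2-SVP to B3LYP/def2-SVP//B3LYP-D3(BJ)/def2-SVP raises the barrier, counted from the separated molecules, by 6.9 kcal/mol. Then comes ωB97M-V/def2-TZVP, a name with another functional and another basis set. In electronic energy in the gas phase, the change from B3LYP-D3(BJ)/def2-SVP to ωB97M-V/def2-TZVP//B3LYP-D3(BJ)/def2-SVP raises the barrier, counted from the separated molecules, by 6.5 kcal/mol.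

Now the barriers themselves. With the saddle point and the minima on both sides kept as optimised at B3LYP-D3(BJ)/def2-SVP, the barrier in electronic energy above the separated molecules in the gas phase comes to 50.4 kcal/mol at B3LYP-D3(BJ)/def2-SVP, 57.3 kcal/mol at B3LYP/def2-SVP and 57.0 kcal/mol at ωB97M-V/def2-TZVP.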